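Start from the drawings. The ethoxy member: `CCO[C:6](=[O:4])[CH2:1][SiH:7](C)C>>CCO[C:6]([O:4][SiH:7](C)C)=[CH2:1]`. The hydrogen member: `C[SiH:7](C)[CH2:1][CH:6]=[O:4]>>C[SiH:7](C)[O:4][CH:6]=[CH2:1]`. Both reactants have a dimethylsilyl group on the methylene carbon C1, and C1 is bonded to the carbonyl carbon C6, which carries O4. Read across the arrow, silicon moves from carbon to oxygen: Si7-O4 forms, Si7-C1 breaks, C1-C6 rises to a double bond and C6-O4 drops to a single bond.

The one change is the group on C6: an ethoxy group in one member, a hydrogen in the other. C6 makes and breaks no bond as drawn, but both of its neighbours in the chain do: O4 takes on Si7 and C1 lets it go. The ethoxy oxygen and O4 are both bonded to C6.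

From these structures the forecaster reasoned that the lone pair on the ethoxy oxygen would push electron density into the carbonyl. It expected O4 to become the stronger nucleophile toward silicon. The hydrogen on C6 was thought to do nothing electronically. The forecaster judged that the attack of O4 on silicon would be the decisive event. The forecaster expected the ethoxy member to have the lower barrier and guessed the size of the gap as well.

Barriers are counted from the reactant at its lowest located minimum; unless something else is named they are given in electronic energy, in the gas phase, at ωB97M-V/def2-TZVP//B3LYP-D3(BJ)/def2-SVP. On the direction, the blind forecast that the ethoxy member would have the lower barrier does not hold: the barrier in electronic energy above the reactant at its lowest located minimum at ωB97M-V/def2-TZVP//B3LYP-D3(BJ)/def2-SVP in the gas phase for the hydrogen member, 31.8 kcal/mol, is lower than that for the ethoxy member, 35.1 kcal/mol. The blind forecast of 3.0 kcal/mol for the gap by which the ethoxy member would lie below the other, both barriers taken in electronic energy above the reactant at its lowest located minimum at ωB97M-V/def2-TZVP//B3LYP-D3(BJ)/def2-SVP in the gas phase, came out 6.3 kcal/mol too large. Put as one difference between the members, the barrier in electronic energy above the reactant at its lowest located minimum at ωB97M-V/def2-TZVP//B3LYP-D3(BJ)/def2-SVP in the gas phase of the ethoxy member lies 3.3 kcal/mol above that of the hydrogen member. A second pair of barriers for these notes: the barrier in electronic energy above the reactant at its lowest located minimum at B3LYP-D3(BJ)/def2-SVP in the gas phase for the hydrogen member, 35.0 kcal/mol, is lower than that for the ethoxy member, 38.4 kcal/mol.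

Where does each step end? The reaction energy in electronic energy between the separate, relaxed molecules of the two sides at ωB97M-V/def2-TZVP//B3LYP-D3(BJ)/def2-SVP in the gas phase for the ethoxy member, 3.6 kcal/mol, is higher than that for the hydrogen member, -11.5 kcal/mol.

Now the transition states, atom by atom. By bond order is meant the Wiberg bond order in the IAO basis, by charge the IAO charge, at B3LYP-D3(BJ)/def2-SVP. The transition state is central in both members. Si7 changes partner. Its two bonds are the ones to ask about: Si7-O4, which forms, and Si7-C1, which breaks. The two members are about the same in the share of its change in bond order that Si7-O4 has made, the share of its change in bond order that Si7-C1 has made and the charge on Si7, all at the transition state. At the transition state of the hydrogen member, Si7-C1 and Si7-O4 are about equally far along.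

That leaves C1 and O4, the two neighbours of C6 that trade silicon. At C1, the charge on C1 at the transition state of the ethoxy member, -0.58 e, is more negative than that at the transition state of the hydrogen member, -0.54 e. At O4, the charge on O4 at the transition state of the hydrogen member, -0.47 e, is more positive than that at the transition state of the ethoxy member, -0.53 e.

Does the charge on O4 go along with the barrier here?

In this pair the lower barrier in electronic energy above the reactant at its lowest located minimum at ωB97M-V/def2-TZVP//B3LYP-D3(BJ)/def2-SVP in the gas phase goes with the less negative charge on O4 at the transition state.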